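`CO[C:4](=[S:5])[O:3][c:1]1ccc(C2CCC2)cc1`

C1-S5 has to be made and C1-O3 has to be broken in `CO[C:4](=[S:5])[O:3][c:1]1ccc(C2CCC2)cc1>>CO[C:4]([S:5][c:1]1ccc(C2CCC2)cc1)=[O:3]`. As drawn, from left to right, this step is a 1,3 shift of an aryl group from oxygen to sulfur in O-aryl thiono compounds.

Read the two sides against each other. In the reactant, C1 of the benzene ring is tied to O3, and O3 is tied to C4, which also carries S5 through a drawn double bond and holds a methoxy group. In the product, C1 is tied to S5, and C4 carries O3 through the double bond and keeps its methoxy group. So O3-C4 rises to a double bond and C4-S5 drops to a single bond. The cyclobutyl group stays on the ring, opposite C1, and no bond to it changes as drawn.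

For someone who makes compounds like these, the plain question is what it costs to get over the top. The saddle point and the minima on both sides were optimised at B3LYP-D3(BJ)/def2-SVP in gas phase, and the other levels here are single points on those geometries. How high is the barrier at the geometry's own level? What do the other levels give on the same structures? Energies are given in electronic energy at B3LYP-D3(BJ)/def2-SVP in the gas phase and a barrier is counted from the reactant at its lowest located minimum, unless something else is named.

The calculation arrives at a 44.4 kcal/mol barrier in electronic energy above the reactant at its lowest located minimum at B3LYP-D3(BJ)/def2-SVP in the gas phase. Next comes a 44.6 kcal/mol barrier in electronic energy above the reactant at its lowest located minimum at B3LYP/def2-SVP//B3LYP-D3(BJ)/def2-SVP in the gas phase. The third entry is a 49.4 kcal/mol barrier in electronic energy above the reactant at its lowest located minimum at M06-2X/6-31G(d)//B3LYP-D3(BJ)/def2-SVP in the gas phase.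

Now the product against the reactant. For the geometry's own level, this step has a reaction energy of -13.0 kcal/mol in electronic energy between the reactant and the product, each at its lowest located minimum at B3LYP-D3(BJ)/def2-SVP in the gas phase. Next comes a reaction energy of -13.0 kcal/mol in electronic energy between the reactant and the product, each at its lowest located minimum at B3LYP/def2-SVP//B3LYP-D3(BJ)/def2-SVP in the gas phase. The third entry is a reaction energy of -11.8 kcal/mol in electronic energy between the reactant and the product, each at its lowest located minimum at M06-2X/6-31G(d)//B3LYP-D3(BJ)/def2-SVP in the gas phase.

How far do the barriers lie from the one at the geometry's own level? Start with the dispersion term. At B3LYP-D3(BJ)/def2-SVP, in electronic energy, the D3(BJ) dispersion term moves the barrier, counted from the reactant at its lowest located minimum, by 0.2 kcal/mol: the two values count as about the same. One level is left. With B3LYP-D3(BJ)/def2-SVP as the reference, M06-2X/6-31G(d)//B3LYP-D3(BJ)/def2-SVP gives a barrier, counted from the reactant at its lowest located minimum, that is 5.0 kcal/mol higher, in electronic energy in the gas phase.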